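The question is which bonds change between which atoms in the step `C=[C:3]=[O:4].C[C:1](=O)[NH2:6]>>C=[C:3]([O:4][C:1](C)=O)[NH2:6]`, and how high its barrier is. As drawn, ketene `C=[C:3]=[O:4]` has a methylene end double-bonded to C3, and C3 is double-bonded to O4, so C3 carries two double bonds and no hydrogen. O4 is a terminal oxygen with C3 as its one neighbour. Acetamide `C[C:1](=O)[NH2:6]` has three groups on C1: a methyl group, a carbonyl oxygen and the nitrogen N6, which carries two hydrogens. The two molecules are neutral and acyclic as drawn, and the step joins them into one. The steps of its class are taken from two public data sets and computed anew: those in which the same pattern of bonds between the same elements forms, breaks and changes in order.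

Four atoms take part in the change: the carbons C1 and C3, the nitrogen N6 and the oxygen O4. Two bonds form, N6-C3 and C1-O4, and each of them joins an atom of the acetamide to an atom of the ketene. One bond breaks, C1-N6, the link between carbon and nitrogen within the acetamide. C3-O4 drops to a single bond. The nitrogen thus moves from C1 to C3, and C1 takes up the ketene oxygen. No hydrogen changes its atom: N6 keeps both of its hydrogens, and the methyl group keeps its three. The methylene double bond at C3 and the carbonyl oxygen on C1 stay as drawn. In the calculation, C1, N6, C3 and O4 form a ring of four atoms at the saddle point. In the product, C3 bears the methylene end, the amino group and O4, while O4 links C3 to C1, and C1 bears the methyl group and the carbonyl oxygen.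

Gas phase, electronic energies, barriers from the separated molecules; the geometries come from B3LYP-D3(BJ)/def2-SVP. The barrier of this step: 30.5 kcal/mol at B3LYP/def2-SVP; 25.7 kcal/mol at B3LYP-D3(BJ)/def2-SVP; the move, -4.8 kcal/mol. Its class, 121 steps computed alike, has a median of -5.4 kcal/mol for that change, with eight of ten from -7.3 kcal/mol to -4.1 kcal/mol: this step lies inside that span. In eight of ten or more of these steps the class's median, added to the barrier at B3LYP/def2-SVP, gave the barrier at B3LYP-D3(BJ)/def2-SVP to within 1.9 kcal/mol: on a next step of the class computed alike allow for that much. This step's own sum, 25.1 kcal/mol, misses its barrier at B3LYP-D3(BJ)/def2-SVP by 0.6 kcal/mol: within the allowance; taken as it is, the barrier at B3LYP/def2-SVP misses that at B3LYP-D3(BJ)/def2-SVP by 4.8 kcal/mol; this step is one of the 121 steps counted.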